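`CCc1cc[c:3]([C:6](=[O:4])[NH:7][c:2]2cc(-n3cc(-c4cnc5cccnn45)cn3)c(C)c[cH:5]2)cc1`

The molecule has two benzene rings joined by an amide link, and the second of them leads on to further rings. The first benzene ring carries an ethyl group opposite C3, and C3 bonds to the carbonyl carbon C6. C6 also bonds to O4 and to N7, and N7 bonds to H7 and to C2 of the second benzene ring. That ring bears a methyl group opposite C2 and, on the neighbouring carbon, a pyrazole ring attached through one of its nitrogens. The pyrazole ring carries, on the carbon opposite its two nitrogens, a fused pair: a five-membered imidazole ring sharing a carbon-nitrogen bond with a six-membered pyridazine ring. The whole structure is `CCc1cc[c:3]([C:6](=[O:4])[NH:7][c:2]2cc(-n3cc(-c4cnc5cccnn45)cn3)c(C)c[cH:5]2)cc1`.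

The calculation used OrbMol v2, a neural network potential. The moving bond has O4 and C3 on its carbon end, and H7 and C2 on its nitrogen end, with C5 standing on the ring beside C2. The step is a rotation about the carbon-nitrogen bond of an N-aryl amide. The ethyl group, the methyl group and the chain of outer rings sit far from this bond.

The drawing leaves several questions open. Which group on N7 lies on the side of O4 at each minimum? Which way do H7 and C2 travel past O4? Does N7 keep its three bonds in one plane throughout? Do the bonds around C6 respond? Do the two benzene rings stay still? How far apart are the minima, and how tall is the barrier?

The torsions come first. The side of O4 is held by H7 before the turn and by C2 after the turn. Before the turn the dihedral angle O4-C6-N7-H7 is about 5°, at the saddle point 79°, after the turn about -170°. The torsion O4-C6-N7-C2 reads -50° at the saddle point, against about -160° before the turn and about 0° after the turn. At the saddle point both groups on N7 lean toward O4, one on each face of the carbonyl plane.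

The shape at the amide follows. C6-N7 is 1.38 Å before the turn, 1.45 Å at the saddle point and 1.37 Å after the turn. The sum of the three bond angles at N7 goes from 359° before the turn to about 340° at the saddle point and to 360° after the turn. A second saddle point, with the pyramid at nitrogen inverted, was not sought. C6-O4 moves from 1.22 Å through 1.20 Å at the saddle point to 1.22 Å. C6-C3 reads 1.48 Å at the saddle point, against 1.49 Å before the turn and 1.50 Å after the turn.

Now for the two benzene rings. A turn about C3-C6 comes with the motion. A turn about N7-C2 comes with the motion. At the saddle point the tilt about N7-C2, counted from flat, comes to about 50°; it is about 20° before the turn and about 15° after the turn.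

Last come the energies. Barriers start at the first minimum and are given as gas-phase electronic energy. The two minima lie 0.0 kcal/mol apart, too little to call one the lower. The rotation about C6-N7 carries a barrier of 13.0 kcal/mol. Only one starting conformer was followed. All three points keep the same bonds, from the ethyl group to the fused rings. The potential copies ωB97M-V/def2-TZVPD.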